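How high is the barrier for the hydride step on this rhodium catalyst? Here is the step as I have it: `[RhH:3]<-1(<-[P](C(C)(C)C)(C(C)(C)C)C(C)(C)C)(<-[C-]#[O+])(<-[C-:5]#[O+])<-[CH:2](=[CH2:1]1)[C@@H](CCC(=O)OC)NC(C1CCNCC1)=O>>[Rh:3](<-[C-]#[O+])(<-[C-:5]#[O+])(<-[P](C(C)(C)C)(C(C)(C)C)C(C)(C)C)[C@H:2]([CH3:1])[C@@H](CCC(OC)=O)NC(=O)C1CCNCC1` Both geometries and energies were taken from OrbMol v2 (a neural network potential). Arrows in the drawing mark ligand atoms that lend electrons to the metal, and arrows from neighbouring carbons stand for one side-on hold. At the start Rh3 holds tri-tert-butylphosphine and two carbon monoxide ligands. H3 sits on Rh3, the alkene C1-C2 sits on the same metal, and C2 carries a chain with a methyl ester on one branch and a piperidine amide on the other. What happens here is a hydride shift from rhodium to the end carbon of a bound alkene. By the drawing, C1-H3 forms, and Rh3-H3 and Rh3-C1 break. The alkene starts turned across the bond from Rh3 to H3 and must line up on the way.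

A forecaster saw the kind of step, the drawing and a short note on the start, and no number. It judged the metal a crowded centre with a full electron count, the hydride sitting apart from the alkene C1-C2. The alkene had first to turn and tilt toward H3, the forecaster reasoned, giving up part of the electron density the metal fed back into it, which the carbon monoxide ligands already competed for, and that cost with the stretch of Rh3-H3 made up most of its barrier. Hydride shifts to bound alkenes ran easily in its view, yet here the metal had to finish on C2, with its branched chain pressed against the very large phosphine, and that pushed the saddle point up moderately. For the end it weighed the lost alkene hold and the open site against the new carbon-hydrogen bond, a weak contact from the new methyl group or the amide oxygen, and the relief of crowding, and it settled on a balanced, slightly uphill result. It placed the saddle point early to central, with Rh3-H3 only a little stretched and C1-H3 still long, the hydrogen leaning on the carbon as a loose contact.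

Now to what the calculation found, starting with the shape of the step. Rh3-H3 is 1.54 Å in the reactant form and 1.61 Å in the transition state. On Rh3-H3 at the transition state the forecaster named 1.62 Å, which is 0.01 Å too long. C1-H3 is 1.56 Å at the saddle point and 1.09 Å in the product form. The guess for C1-H3 in the transition structure, 1.72 Å, was 0.16 Å too long. At the saddle point Rh3-C1 comes to 2.24 Å, and Rh3-C2 stands at 2.12 Å at the saddle. At the transition state the angle C2-Rh3-H3 comes to 75°, and the angle Rh3-H3-C1 is 90° in the transition state. C2-C1 moves from 1.39 Å in the reactant form to 1.44 Å in the transition state and to 1.53 Å in the product form. In the reactant form Rh3-C5 is 1.93 Å, at the saddle point 1.97 Å.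

OrbMol v2 approximates ωB97M-V/def2-TZVPD, and a small network trained at that level on similar steps corrected the electronic energies. Zero-point energy is not part of the electronic energies, and a hydrogen moves in this step. Barriers start from the starting form, as gas-phase electronic energy. The climb from there is a 15.7 kcal/mol barrier. The barrier is that of a single starting conformer. The forecast of 13.0 kcal/mol for the barrier ended up 2.7 kcal/mol too low. Forms with the ligands rearranged were not computed. The end lies 2.9 kcal/mol below the start, which leaves a return barrier of 18.6 kcal/mol. For end minus start the forecast stood at 3.0 kcal/mol, 5.9 kcal/mol too high.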